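A forecaster asked to judge this step in advance was shown the structures, the bonds that change, the level of theory and the medium; every number of the calculation stayed out of its sight. Any distance, bond order or energy was hidden from it, and its reasoning could draw on connectivity and substituents alone. The step as drawn is `C[C:9](C)=[S+:1][O-:6].CC[C:4](C(=O)OC)=[CH2:3]>>CC[C@@:4]1(C(=O)OC)[O:6][S:1][C:9](C)(C)[CH2:3]1`. The step drawn here, read from left to right, is a 1,3-dipolar cycloaddition of a sulfine (a thiocarbonyl oxide) to an alkene. Partner A is `C[C:9](C)=[S+:1][O-:6]`, which bears S1, O6 and C9, and partner B is `[CH2:3]=[C:4](CC)C(=O)OC`, which bears C3 and C4.

Read from the drawing, C9 carries two methyl groups and is joined to S1, and S1 is joined to O6. O6 bears the formal negative charge and S1 the formal positive charge. On the other side, C3 is a methylene end, double-bonded to C4, and C4 bears an ethyl group and the ester group. Two bonds form, C9-C3 and O6-C4, and the product is a five-membered ring of C3, C4, O6, S1 and C9. C9-S1 and C3-C4 each drop to a single bond in the same step. The formal charges are gone in the product, and C4 is a ring carbon with four different substituents.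

The forecaster reasoned toward four items: two distances, a barrier and the place of the transition state along the path. The forecaster reasoned that C9 would hold the largest share of the nucleophilic character of the dipole, and that C3 would be the electrophilic end of the alkene. C9-C3 should therefore be decidedly the shorter contact at the transition state. The forecaster expected O6-C4 to stay stretched, since a hard, electron-rich oxygen would be approaching a fully substituted carbon. It judged that the orbital match at that end would be weaker too. The forecaster thought that the methyl groups on C9 and the ethyl and ester groups on C4 would raise the barrier. It argued that drawing two partners into one tight arrangement would still cost free energy. The forecaster pictured one bond advanced and the other still open, with both partners only partly deformed. It concluded that the transition state would stand in the central region of the path.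

The calculation takes up the same questions in turn. The drawn ring gives the reference for the lengths, with C9-C3 measuring 1.55 Å at the product end of the path and O6-C4 measuring 1.42 Å. The optimised transition state has C9-C3 measuring 2.09 Å at the transition state. The forecast of 2.20 Å for C9-C3 was 0.11 Å too long, which counts as a hit. The oxygen side of the same structure has O6-C4 measuring 2.37 Å. The forecast of 2.50 Å for O6-C4 was 0.13 Å too long, which counts as a hit.

Turning to the energies, the level is ωB97M-V/def2-TZVP//B3LYP-D3(BJ)/def2-SVP in the gas phase and the energies are given in free energy (harmonic, 1 atm), unless something else is named; a barrier is counted from the complex of the two partners. Over the whole step, the calculation gives a reaction energy in free energy (harmonic, 1 atm) between the minima at the two ends of the path at ωB97M-V/def2-TZVP//B3LYP-D3(BJ)/def2-SVP in the gas phase that comes to -19.2 kcal/mol. The climb to the saddle point comes out as a barrier of 26.7 kcal/mol in free energy (harmonic, 1 atm) above the complex of the two partners at ωB97M-V/def2-TZVP//B3LYP-D3(BJ)/def2-SVP in the gas phase. The blind forecast of 24.0 kcal/mol for the barrier in free energy (harmonic, 1 atm) above the complex of the two partners at ωB97M-V/def2-TZVP//B3LYP-D3(BJ)/def2-SVP in the gas phase was 2.7 kcal/mol too low.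

What remains is the character of the saddle point. The path has a single stage. The charges are IAO charges and the bond orders are of Wiberg's kind, in the IAO basis, at B3LYP-D3(BJ)/def2-SVP. The two new bonds carry a bond order of 0.46 for C9-C3 at the transition state and a bond order of 0.21 for O6-C4. The three ring bonds already present in the partners carry a bond order of 1.22 for C9-S1, a bond order of 1.44 for C3-C4 and a bond order of 1.18 for S1-O6. C9-C3 has covered 47% of the way to its product bond order, while O6-C4 has covered 22% of the way to its product bond order. On average the two forming bonds stand at 34% of their change in bond order. The blind forecast that the transition state would be central does not hold: this is an early transition state.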